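Let us start with what the forecaster could see, and what it could not. It had the drawn structures, the list of bonds that change, and the question; it had no number from any calculation. You have the same view for now. The reactant is `C=CC/C(O)=C/N`, with labels `N/[CH:2]=[C:8](\O)[CH2:9][CH:5]=[CH2:6]`. C2 carries the amino group and the hydrogen H2. C8 carries the hydroxy group and the methylene carbon C9, and from C9 the chain runs on through C5 to the terminal carbon C6.

What has to happen? C6-H2 forms, H2-C2 breaks and C9-C8 breaks. The fragments are `[CH2:9]=[CH:5][CH3:6]` and `N[C:2]#[C:8]O`. Count the reacting atoms, C2, H2, C6, C5, C9 and C8, and you have a ring of six atoms at the transition state.

How did the forecaster reason from there? It reasoned that trading the substituted double bond and a carbon-carbon single bond for an alkyne and a propene double bond should cost a great deal of energy. The forecaster thought that the amino and hydroxy groups would stabilise the reactant more than the alkyne. The forecaster concluded that the barrier should be that of a very demanding fragmentation. For such a costly step it expected a transition state that would look like the products. The forecaster pictured C9-C8 as stretched a long way toward cleavage. It expected the hydrogen to be past the midpoint of its transfer to C6.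

Now the calculation, geometry to begin with. The saddle point shows lengths of 1.27 Å for C6-H2 and 1.52 Å for H2-C2 and 2.22 Å for C9-C8 at the transition state. For reference, the path starts with H2-C2 at 1.09 Å at the reactant end of the path and C9-C8 at 1.51 Å. For the hydrogen, H2-C2 at the transition state, 1.52 Å, is longer than C6-H2, 1.27 Å.

How far have the bonds changed? A word on definitions: bond orders are Wiberg bond orders in the IAO basis and charges are IAO charges, at B3LYP-D3(BJ)/def2-SVP. The calculation gives a C6-H2 bond order of 0.59 at the transition state and a C9-C8 bond order of 0.33. In terms of progress, on average the three forming and breaking bonds stand at 66% of their change in bond order. The calculation also gives a synchronicity of 0.98 at the transition state, and along the path the bonds change in one stage.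

How high is the climb? One convention before the energies: unless something else is named, an energy here is an electronic energy at ωB97M-V/def2-TZVP on geometries from B3LYP-D3(BJ)/def2-SVP in the gas phase, and a barrier is counted from the minimum at the reactant end of the path. The calculation gives a barrier of 87.0 kcal/mol in electronic energy above the minimum at the reactant end of the path at ωB97M-V/def2-TZVP//B3LYP-D3(BJ)/def2-SVP in the gas phase. It also gives a reaction energy of 45.3 kcal/mol in electronic energy between the minima at the two ends of the path at ωB97M-V/def2-TZVP//B3LYP-D3(BJ)/def2-SVP in the gas phase.

You can now go through the guesses one at a time. On the energy, the blind forecast of 64.0 kcal/mol for the barrier in electronic energy above the minimum at the reactant end of the path at ωB97M-V/def2-TZVP//B3LYP-D3(BJ)/def2-SVP in the gas phase came out 23.0 kcal/mol too low. On the bond to the hydrogen, the blind forecast of 1.40 Å for C6-H2 at the transition state came out 0.13 Å too long, which counts as a hit. On the carbon-carbon bond, the forecast of 2.05 Å for C9-C8 came out 0.17 Å too short. On the look of the saddle point, the blind forecast that the transition state would be late holds: this is a late transition state.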